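At the reactant end of the path, before any bond has started to change, there is a single molecule, and the whole step is written `CCOC(=O)[CH2:4][c:7]1[n:1][o:2][c:9](=O)[o:8]1>>CCOC(=O)[CH2:4][N:1]=[C:7]=[O:8].O=[C:9]=[O:2]`. The step drawn here, read from left to right, is a loss of carbon dioxide from a dioxazolone to an isocyanate (the Lossen type).

The reactant, `CCOC(=O)[CH2:4][c:7]1[n:1][o:2][c:9](=O)[o:8]1`, has a five-membered heterocycle, and the ring runs from C7 to N1, on to O2, on to C9, on to O8 and back to C7. C9 stands between the two ring oxygens, O2 and O8, and also carries a carbonyl oxygen outside the ring, an atom without a label. C7 stands between N1 and O8, and its one substituent outside the ring is attached through C4. N1 and O2 carry no substituent outside the ring. C4 is a methylene carbon with two hydrogens, bonded on one side to C7 and on the other to the carbonyl carbon of an ethyl ester group. The ester group therefore stands one atom away from the ring, on the carbon that is about to change its partner.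

Two molecules lie at the other end of the path. One is `CCOC(=O)[CH2:4][N:1]=[C:7]=[O:8]`, where C4 is bonded to N1, and N1, C7 and O8 make up the isocyanate group. The other is `O=[C:9]=[O:2]`, carbon dioxide, built from C9, O2 and the unlabelled carbonyl oxygen.

Reading across the arrow gives the bond changes of this case. One bond forms: C4-N1 is a new bond, between the methylene carbon and the nitrogen. Three bonds break. C4-C7 is lost, and the methylene carbon leaves the ring carbon that held it. N1-O2 breaks, and C9-O8 breaks, so the ring opens at two places. C7-O8 rises to a double bond, and O2-C9 rises to a double bond. The ethyl ester group is drawn alike on both sides, and C4 keeps it along with its two hydrogens.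

A bond's progress is the share made of its change in Wiberg bond order from end to end of the path; the energies, electronic, in the gas phase, at B3LYP-D3(BJ)/def2-SVP, count from the minimum at the reactant end of the path. 39.3 kcal/mol up to the saddle point, -46.1 kcal/mol from end to end of the path. The saddle point has C4-N1 at 2.20 Å (bond order 0.14), C4-C7 at 1.56 Å (bond order 0.82), N1-O2 at 1.92 Å (bond order 0.35) and C9-O8 at 2.25 Å (bond order 0.14). The 65 steps of its class, computed alike, have a median of 45% for how far the four forming and breaking bonds have come at the saddle point, and eight of ten lie between 44% and 46%; here it is 46% on the mean: this step lies at the upper edge of that span, within a point of its end. These steps split at their median reaction energy, -46.0 kcal/mol: the more downhill half has its saddle points at a median of 45%, the other half at 46%: within a point of each other: in this class the two halves do not part; this step is of the more downhill half. Its class beside two others computed alike, in the order of their median reaction energies; each gives that median and the median of how far the bonds have come at the saddle points: this step's own class, 65 steps: -46.0 kcal/mol, 45%; 165 steps of the kind a hetero-Diels-Alder reaction of a heterodiene with an alkene: -29.0 kcal/mol, 35%; 42 steps of the kind a Chugaev elimination: +2.6 kcal/mol, 45%. A next step of this step's class has one point to allow for around the class's median: eight of ten or more of its steps keep within that.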